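Look at the reaction as drawn and read off which groups sit on the reacting atoms: `Clc1ccccc1[N+:4](=[CH2:6])[CH-:1]/[CH:5]=[CH:8]\[CH3:7]>>Clc1ccccc1[N:4]([CH3:6])/[CH:1]=[CH:5]\[CH:8]=[CH2:7]`. The step drawn here, read from left to right, is a [1,6] shift of hydrogen from a methyl group, cis to the dipole on the far carbon of the vinyl group, to the methylene end of a vinyl azomethine ylide, giving an N-methyl-1-aminodiene. What sits at C6? It is a methylene carbon, double-bonded to N4, and N4 carries the formal positive charge and a chlorophenyl ring, with the chlorine on the ring carbon next to the one bonded to N4. What else does N4 hold? It holds C1, a carbon with one hydrogen and the formal negative charge, joined to C5. C5 is double-bonded to C8, and C8 bears C7, the methyl carbon that holds H7. Which bonds change, and between which atoms? H7-C7 breaks and H7-C6 forms. C7-C8 rises to a double bond, and C5-C1 rises to a double bond. C8-C5 drops to a single bond, and N4-C6 drops to a single bond. The product, `[CH2:7]=[CH:8]/[CH:5]=[CH:1]\[N:4]([CH3:6])c1ccccc1Cl`, has no formal charges: C6 is now a methyl group on N4, and C7 is a terminal methylene carbon. Counted from the reactant at its lowest located minimum: electronic energies, gas phase, geometries from B3LYP-D3(BJ)/def2-SVP throughout. This step's barrier is 4.8 kcal/mol at B3LYP-D3(BJ)/def2-SVP and 7.9 kcal/mol at B3LYP-D3(BJ)/def2-TZVP: it moves by +3.1 kcal/mol. The moves of 127 steps computed alike in its class have the median +2.2 kcal/mol; eight of ten of those steps lie between +1.8 kcal/mol and +2.5 kcal/mol: this step lies over the upper end of that span. What carries over to a next step computed alike is the barrier at B3LYP-D3(BJ)/def2-SVP plus the class's median, with an allowance of 0.4 kcal/mol, as an estimate of the barrier at B3LYP-D3(BJ)/def2-TZVP: among the steps counted the allowance covered eight of ten or more. Left as it stands, this step's 4.8 kcal/mol at B3LYP-D3(BJ)/def2-SVP lies 3.1 kcal/mol from its barrier at B3LYP-D3(BJ)/def2-TZVP; the sum with the median is 7.0 kcal/mol, 0.9 kcal/mol the distance left: outside the allowance. This step is itself among the 127 steps counted.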